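The bond that has to be made in `C=[N:9][CH:4](N)[CH2:2][CH:3]=C>>N[CH:4]=[CH2:2].C=[N:9][CH:3]=C` is C3-N9, and the bonds that have to be broken are C2-C3 and C4-N9. A class here gathers steps in which the same bonds change; in this step a carbon-nitrogen bond forms, a carbon-carbon bond breaks, a carbon-nitrogen bond breaks and a carbon-carbon single bond becomes a double bond; its fellow members are steps that start from one molecule, from two public data sets, recomputed here. In the steps of one class the same bonds change and the same ones share an atom; the members have at most 10 non-hydrogen atoms. The reactant is one open-chain molecule. Its C4 is a saturated carbon that bears one hydrogen, an amino group, the imine nitrogen N9 and the methylene carbon C2. N9 is joined by a double bond to a terminal methylene carbon. C2 carries C3, which is the inner carbon of a vinyl group: C3 bears one hydrogen and a double bond to a terminal methylene carbon. As drawn, N9 and C3 are the two ends of the chain N9, C4, C2, C3, and no bond joins them. At the saddle point these reacting atoms form a ring of four atoms. The one molecule gives two. One product is aminoethene, in which C4-C2 rises to a double bond and C4 now bears the amino group and one hydrogen beside that double bond. The other product carries the new bond C3-N9: N9 now bears the vinyl group in place of C4, and its double bond to the methylene carbon makes this molecule a chain of four heavy atoms with a nitrogen in the second position. On geometries from B3LYP-D3(BJ)/def2-SVP throughout: electronic energies in the gas phase, with barriers from the minimum at the reactant end of the path. This step's barrier reads 71.2 kcal/mol at M06-2X/def2-TZVP and 73.1 kcal/mol at ωB97M-V/def2-TZVP, a move by +1.9 kcal/mol. Of its class 419 steps are computed alike: for them that move has a median of +0.1 kcal/mol, and eight of ten lie between -1.2 kcal/mol and +1.2 kcal/mol: this step lies over the upper end of that span. The class's median move is small, +0.1 kcal/mol, so it is the allowance that counts; the barrier at ωB97M-V/def2-TZVP of a next step computed alike is estimated by its barrier at M06-2X/def2-TZVP with the class's median added, give or take 1.3 kcal/mol: eight of ten or more of the counted steps lay inside. Taken as it is, this step's barrier at M06-2X/def2-TZVP misses the one at ωB97M-V/def2-TZVP by 1.9 kcal/mol; adding the median gives 71.3 kcal/mol and leaves 1.8 kcal/mol: outside the allowance. This step belongs to the 419 steps counted.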